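Read from the drawn structures, the diene `CC[C:6]1=[CH:2][CH:9]=[CH:3]C1` is a five-membered carbocycle whose two double bonds, C6-C2 and C9-C3, are linked through C2-C9. An ethyl group sits on C6, while C3 carries a hydrogen, and one ring methylene joins C6 to C3. The partner `N#C/[CH:7]=[CH:5]\C#N` is an alkene, C7-C5, with a cyano group on each of its carbons. In the labelled form the step is `CC[C:6]1=[CH:2][CH:9]=[CH:3]C1.N#C/[CH:7]=[CH:5]\C#N>>CC[C@:6]12C[C@H:3]([CH:9]=[CH:2]1)[C@H:5](C#N)[C@@H:7]2C#N`.

Two bonds form, C6-C7 and C3-C5. C6-C2, C9-C3 and C7-C5 each drop to a single bond, and C2-C9 rises to a double bond. The product `CC[C@@:6]12[CH:2]=[CH:9][C@@H:3](C1)[C@H:5](C#N)[C@@H:7]2C#N` is a bridged bicycle in which the ethyl group stands on a bridgehead carbon, C6, and the two cyano groups stand on neighbouring carbons, C7 and C5. At the transition state the reacting atoms form a ring of six atoms, and the approach treated is the endo one.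

One saddle point, then, and several open questions. How high does it lie? From where is the height counted? What do other levels give on the same geometries, and what does a continuum solvent do to the number?

A convention has to come before any figure: what follows is electronic energy at ωB97M-V/def2-TZVP on geometries from B3LYP-D3(BJ)/def2-SVP in the gas phase wherever nothing else is named, with each barrier counted from the separated molecules. On that footing the calculation gives a barrier in electronic energy above the separated molecules at ωB97M-V/def2-TZVP//B3LYP-D3(BJ)/def2-SVP in the gas phase that comes to 8.8 kcal/mol.

The starting point of the count comes next. The two molecules form a complex on the way to the saddle point, and the same saddle point referred to it has a barrier in electronic energy above the complex of the two partners at ωB97M-V/def2-TZVP//B3LYP-D3(BJ)/def2-SVP in the gas phase that comes to 14.7 kcal/mol. How far apart do the two zeros lie at the level of the geometries? There, counted from the complex of the two partners the barrier in electronic energy at B3LYP-D3(BJ)/def2-SVP in the gas phase is 8.0 kcal/mol higher than counted from the separated molecules. The depth of the complex is no sharp number here: in a double-zeta basis close partners borrow each other's basis functions, and that lowers both the complex and the transition state by a few kcal/mol against the separated molecules.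

The level of theory is the second variable, with the geometries kept fixed. Side by side, the barrier in electronic energy above the separated molecules in the gas phase, always with the saddle point and the minima on both sides as optimised at B3LYP-D3(BJ)/def2-SVP, comes to 4.4 kcal/mol at B3LYP-D3(BJ)/def2-SVP, 8.9 kcal/mol at M06-2X/def2-TZVP, 4.1 kcal/mol at PBE0-D3(BJ)/def2-TZVP, 7.7 kcal/mol at ωB97X-D/def2-SVP and 8.8 kcal/mol at ωB97M-V/def2-TZVP. Against the level of the geometries itself, going from B3LYP-D3(BJ)/def2-SVP to M06-2X/def2-TZVP//B3LYP-D3(BJ)/def2-SVP, in electronic energy in the gas phase, raises the barrier, counted from the separated molecules, by 4.5 kcal/mol. Likewise, going from B3LYP-D3(BJ)/def2-SVP to ωB97X-D/def2-SVP//B3LYP-D3(BJ)/def2-SVP, in electronic energy in the gas phase, raises the barrier, counted from the separated molecules, by 3.3 kcal/mol. For the remaining hybrid, going from B3LYP-D3(BJ)/def2-SVP to PBE0-D3(BJ)/def2-TZVP//B3LYP-D3(BJ)/def2-SVP, in electronic energy in the gas phase, moves the barrier, counted from the separated molecules, by 0.4 kcal/mol, which counts as about the same.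

The medium is the final variable, treated by two continuum models for each of two solvents. For acetonitrile, going from the gas phase to a conductor-like polarizable continuum model of acetonitrile at B3LYP-D3(BJ)/def2-SVP, in electronic energy, lowers the barrier, counted from the separated molecules, by 2.0 kcal/mol. With the other model of that solvent, going from the gas phase to the SMD (solvation model based on density) continuum model of acetonitrile at B3LYP-D3(BJ)/def2-SVP, in electronic energy, moves the barrier, counted from the separated molecules, by 0.6 kcal/mol, which counts as about the same. For toluene, going from the gas phase to a conductor-like polarizable continuum model of toluene at B3LYP-D3(BJ)/def2-SVP, in electronic energy, moves the barrier, counted from the separated molecules, by 1.0 kcal/mol, which counts as about the same. Finally, going from the gas phase to the SMD (solvation model based on density) continuum model of toluene at B3LYP-D3(BJ)/def2-SVP, in electronic energy, raises the barrier, counted from the separated molecules, by 1.1 kcal/mol.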